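Question: which bonds change in the step `O=[C:3]1[CH:1]=[CH:9][C@H:8]1c1ccoc1>>O=[C:3]=[CH:1]/[CH:9]=[CH:8]/c1ccoc1`, and where does this step stand within its class?

A furan ring sits on C8, a ring carbon that also carries one hydrogen and is drawn as a stereocentre. Its neighbour C3 carries the carbonyl oxygen, while C1 and C9, joined by a double bond, carry one hydrogen each. The step drawn here, read from left to right, is an electrocyclic ring opening of a cyclobutenone to a vinylketene.

The reactant, `O=[C:3]1[CH:1]=[CH:9][C@H:8]1c1ccoc1`, is a four-membered ring of carbon atoms with a furan ring as its substituent. The product, `O=[C:3]=[CH:1]/[CH:9]=[CH:8]/c1ccoc1`, is an open chain that runs from the oxygen through C3, C1, C9 and C8 to the furan ring. The one bond drawn as lost is C3-C8, and no atom gains a new partner. C3-C1 rises to a double bond, which leaves C3 doubly bonded to both the oxygen and C1. C9-C8 also rises to a double bond, drawn trans, with C1 and the furan ring on opposite sides. C1-C9 drops to a single bond. C8, now doubly bonded and carrying its hydrogen and the furan ring, is no longer a stereocentre.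

Each reaction energy is taken between the minima at the two ends of the path; one set of geometries, optimised at B3LYP-D3(BJ)/def2-SVP, serves both levels; all energies are electronic energies in the gas phase. For this step the calculation gives a reaction energy of -9.4 kcal/mol at B3LYP-D3(BJ)/def2-SVP and of -4.9 kcal/mol at ωB97M-V/def2-TZVP: the reaction energy shifts by +4.5 kcal/mol. For this class (127 counted steps), the shift has a median of +3.3 kcal/mol, eight of ten from +1.9 kcal/mol to +5.0 kcal/mol; among those counted, this step lies inside that span. For a further step in this class, the reaction energy at ωB97M-V/def2-TZVP is estimated as the one at B3LYP-D3(BJ)/def2-SVP plus 3.3 kcal/mol, allowing 1.7 kcal/mol (how far that span reaches from its median); what the margin covers is the shift's spread among the counted steps, not the error of either level. Worked on this step, -9.4 kcal/mol plus 3.3 kcal/mol makes -6.1 kcal/mol, where ωB97M-V/def2-TZVP gives -4.9 kcal/mol; the difference, 1.2 kcal/mol, is inside the margin.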